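Take nothing on trust here, starting with the drawing: `F[C:8](=[CH2:1])[CH:6]=[O:4].CO[C:7](OC)=[CH2:9]>>CO[C:7]1(OC)[CH2:1][C:8](F)=[CH:6][O:4][CH2:9]1`. Which atom of the aldehyde group, C6 or O4, turns more negative on the way to the saddle point?

One molecule, `F[C:8](=[CH2:1])[CH:6]=[O:4]`, is an aldehyde whose carbonyl carbon is joined to a fluorine-bearing alkene carbon with a methylene end. The other, `CO[C:7](OC)=[CH2:9]`, is an alkene with two methoxy groups on one carbon and a methylene end on the other. In the product, `CO[C:7]1(OC)[CH2:1][C:8](F)=[CH:6][O:4][CH2:9]1`, a six-membered ring with one oxygen has closed. Two bonds form, C1-C7 and O4-C9. A word on the starting point for the atoms and bonds: at the reactant end of the path the two partners lie side by side in one complex.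

In the order reactant end of the path, transition state, product end, the bonds that change have these Wiberg orders (IAO basis, at B3LYP-D3(BJ)/def2-SVP): C1-C7 0.00, 0.43, 0.95; O4-C9 0.01, 0.43, 0.96; C8-C6 1.01, 1.37, 1.76; C1-C8 1.83, 1.36, 1.02; C6-O4 1.88, 1.43, 1.06; C7-C9 1.74, 1.30, 0.95.

The two new bonds differ in kind in the drawing: C1-C7 joins the methylene end of the fluoroalkene to the carbon that bears the two methoxy groups, and O4-C9 joins the carbonyl oxygen to the other methylene end. For the motion at the saddle point the frequency analysis is the witness: the transition state has a single imaginary frequency of 612i cm-1; of the stretching of the two forming bonds in that mode C1-C7 makes up the largest share, 63%.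

In e, and in the order reactant end of the path, transition state, product end, the labelled atoms bear these IAO charges, at B3LYP-D3(BJ)/def2-SVP: C1 -0.30, -0.30, -0.29; C8 0.24, 0.23, 0.20; C6 0.24, 0.08, 0.00; O4 -0.37, -0.40, -0.32; C7 0.38, 0.36, 0.40; C9 -0.46, -0.22, -0.06.

C6 is the carbonyl carbon of the aldehyde, with O4 on one side and the fluorine-bearing C8 on the other. The calculation finds that among the labelled atoms C6 has become more negative by 0.16 e on the way to the transition state, more than any other. C6 is an end of neither forming bond; its neighbour O4 is an end of O4-C9, and C1-C7 lies two atoms away across C8. C9 is the methylene carbon of the dimethoxy alkene, next to C7 and itself an end of O4-C9. On that side, among the labelled atoms C9 has become more positive by 0.24 e on the way to the transition state, more than any other. C9 sits next to C1-C7, whose end C7 is its direct neighbour. As for the timing over C1, C8, C6, O4, C7 and C9, about half of the shift in charge on the labelled atoms is done by the transition state.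

What remains to be checked is the price of joining C1 to C7 and O4 to C9, and the computed path has a barrier in electronic energy above the separated molecules at ωB97M-V/def2-TZVP//B3LYP-D3(BJ)/def2-SVP in the gas phase that comes to 38.0 kcal/mol.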